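`[CH:8]#[N+:4][S-:7].CC(C)[C:5]1=[CH:3]CCC1>>CC(C)[C@@:5]12CCC[C@@H:3]1[CH:8]=[N:4][S:7]2`

`[CH:8]#[N+:4][S-:7].c1cc([C:5]2=[CH:3]CCC2)ccn1>>c1cc([C@:5]23CCC[C@H:3]2[CH:8]=[N:4][S:7]3)ccn1`

The two reactions drawn here belong to one class: read from left to right, each is a 1,3-dipolar cycloaddition of a nitrile sulfide to an alkene.

The single change between the two structures is the group on C5: the isopropyl member carries an isopropyl group there, joined through its central carbon, and the 4-pyridyl member carries a pyridine ring, joined through the carbon opposite its nitrogen. The nitrile sulfide is the same in both reactions. Its C8 bears one hydrogen and is triply bonded to N4, which carries a formal positive charge, and N4 is bonded to the terminal S7, which carries a formal negative charge. The alkene in each case is a cyclopentene, a five-membered carbocycle whose double bond joins C5 to C3, and C3 bears one hydrogen. Both reactions form two bonds, C8-C3 and S7-C5, and no bond breaks outright. C3-C5 drops to a single bond, and C8-N4, triple in the reactant as drawn, is double in the product as drawn. The varied group stands directly on C5, one end of the new S7-C5 bond. Each product has no formal charges: a new ring runs through C3, C8, N4, S7 and C5 and shares C3-C5 with the carbocycle. In it, C5 bears S7, C3, a ring methylene carbon and the varied group.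

The energies at both levels rest on the geometries optimised at B3LYP-D3(BJ)/def2-SVP; all barriers here are electronic energies in the gas phase; a barrier means, for both members, the height above the separated molecules; two barriers that lie 1.0 kcal/mol or less apart count as too close to call. At B3LYP-D3(BJ)/def2-SVP, the isopropyl member has a barrier of 3.8 kcal/mol and the 4-pyridyl member one of 2.1 kcal/mol: the two lie 1.7 kcal/mol apart, and the 4-pyridyl member has the lower barrier. At B3LYP-D3(BJ)/def2-TZVP one finds a barrier of 6.5 kcal/mol for the isopropyl member and of 4.9 kcal/mol for the 4-pyridyl member; the gap is 1.6 kcal/mol, and the lower barrier is the 4-pyridyl member's. With the change of level the isopropyl member's barrier moves by +2.7 kcal/mol and the 4-pyridyl member's by +2.8 kcal/mol; the gap between the two, counted as the 4-pyridyl member's barrier less the isopropyl member's, changes from -1.7 kcal/mol to -1.6 kcal/mol, by 0.1 kcal/mol. For the 522 pairs counted in this class, which 364 reactions make up, 2.7 kcal/mol is the median size of a barrier's move and 0.4 kcal/mol that of a gap's; eight of ten gaps move by 0.8 kcal/mol or less; among the 284 pairs with a called gap at B3LYP-D3(BJ)/def2-SVP the order is the same at B3LYP-D3(BJ)/def2-TZVP for 254, the other way round for none and too close to call for 30; this pair is one of those counted. When a further pair of the class is taken up, the gap at B3LYP-D3(BJ)/def2-TZVP is usually found within 0.8 kcal/mol of the gap at B3LYP-D3(BJ)/def2-SVP; against a gap's 0.4 kcal/mol, a barrier's own median move is 2.7 kcal/mol: twice as much or more; how true either level is lies outside these numbers. Worked on this pair: a move of 0.1 kcal/mol, within the 0.8 kcal/mol that eight of ten keep; the order of the two holds, with the 4-pyridyl member the lower at B3LYP-D3(BJ)/def2-SVP as at B3LYP-D3(BJ)/def2-TZVP.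

How often such an estimate holds was counted on some computed cases of the class; for further cases it may hold less often.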